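`Clc1ccccc1[C:4](=[CH2:11])/[CH:9]=[CH:10]\[CH:6]=[CH:5]/[CH3:2]`

A chlorophenyl group and a methylene group sit on C4, and a methyl group, C2, sits on C5, in the reaction as drawn: `Clc1ccccc1[C:4](=[CH2:11])/[CH:9]=[CH:10]\[CH:6]=[CH:5]/[CH3:2]>>Clc1ccccc1/[C:4]([CH3:11])=[CH:9]/[CH:10]=[CH:6]\[CH:5]=[CH2:2]`.

The step drawn here, read from left to right, is a [1,7]-sigmatropic hydrogen shift.

What is the reactant? It is an open chain of seven carbons, C2, C5, C6, C10, C9, C4 and C11 in that sequence, and its one ring is the benzene ring of the chlorophenyl group. The chlorine stands on the ring carbon next to the one bonded to C4. Three double bonds alternate with single bonds along the chain: C5-C6, C10-C9 and C4-C11. C5-C6 and C10-C9 are both drawn cis.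

Which atoms hold the hydrogens? C2 bears three, and H2 is one of them. C11 bears two. C5, C6, C9 and C10 bear one each, and C4 bears none.

Which bonds to hydrogen change? H2-C2 breaks and H2-C11 forms, in the same step. The two ends of the chain, C2 and C11, are the atoms that exchange H2.

What happens along the carbon chain? C2-C5 rises to a double bond. C6-C10 rises to a double bond. C9-C4 rises to a double bond. C5-C6 drops to a single bond. C10-C9 drops to a single bond. C4-C11 drops to a single bond. No carbon-carbon bond forms or breaks, and the chlorophenyl group stays on C4.

What is new in the product? C11 is a methyl group on C4, and it holds the former H2. C2 is a methylene end on C5. C4 bears the new methyl group and the chlorophenyl group, with a double bond to C9, and the new double bond C6-C10 is drawn cis.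

B3LYP-D3(BJ)/def2-SVP for energies, geometries and harmonic frequencies alike, an ideal gas at 298.15 K and 1 atm; in this class one molecule passes through the saddle point, and barriers count from the reactant at its lowest located minimum.

A Gibbs free energy of activation adds to the electronic barrier the changes in zero-point energy, thermal enthalpy and, times minus the temperature, entropy.

This reaction's barrier: 19.6 kcal/mol in electronic energy, 19.2 kcal/mol in free energy; the correction is -0.4 kcal/mol.

333 reactions counted for the class: a median correction of -0.6 kcal/mol, four in five between -1.4 kcal/mol and 0.0 kcal/mol; here it lies inside that range.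

A margin of 0.8 kcal/mol around the electronic barrier less 0.6 kcal/mol took in at least four in five of these reactions: keep it for a further reaction.

19.6 kcal/mol less 0.6 kcal/mol leaves 19.0 kcal/mol; computed: 19.2 kcal/mol; the gap, 0.2 kcal/mol, lies inside the margin.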